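Look first at what is drawn: `CS[C:3](=[S:6])[O:9][CH2:5][CH2:4]CC#N>>CS[C:3]([SH:6])=[O:9].N#CC[CH:4]=[CH2:5]`. C3 carries S6 as a double bond, O9 and a methylthio group. O9 sits on the methylene carbon C5, and C5 is joined to C4. C4 bears H4 and the cyanomethyl group. Now set the other reactant beside it: `CS[C:3](=[S:6])[O:9][CH2:5][CH2:4]c1ccncc1`. Every atom up to C4 is the same, and the group on C4 is now 4-pyridyl. Where does the change sit, then? On C4, an atom that loses its bond to H4.

What must happen at the reacting atoms? H4-S6 forms, H4-C4 breaks and C5-O9 breaks. C4-C5 rises to a double bond, O9-C3 rises to a double bond and C3-S6 drops to a single bond. These atoms form a ring of six at the transition state.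

What would you expect from the structures alone? The forecaster reasoned that the 4-pyridyl ring on C4 would be conjugated with the forming double bond and would pull the transition state down in energy. The forecaster expected a smaller benefit from the cyano group one carbon removed from C4. The forecaster concluded that the 4-pyridyl member would have the lower barrier; it judged that the gap would be the one between a conjugated and an unconjugated position.

Unless something else is named, an energy here is an electronic energy at ωB97M-V/def2-TZVP on geometries from B3LYP-D3(BJ)/def2-SVP in the gas phase, and a barrier is counted from the reactant at its lowest located minimum. The blind forecast that the 4-pyridyl member would have the lower barrier holds: the barrier in electronic energy above the reactant at its lowest located minimum at ωB97M-V/def2-TZVP//B3LYP-D3(BJ)/def2-SVP in the gas phase for the cyanomethyl member, 46.1 kcal/mol, is higher than that for the 4-pyridyl member, 43.7 kcal/mol. As for the size of the gap, the blind forecast of 3.0 kcal/mol for the gap by which the 4-pyridyl member would lie below the other, both barriers taken in electronic energy above the reactant at its lowest located minimum at ωB97M-V/def2-TZVP//B3LYP-D3(BJ)/def2-SVP in the gas phase, came out 0.6 kcal/mol too large, which counts as a hit. Going from one member to the other, the barrier in electronic energy above the reactant at its lowest located minimum at ωB97M-V/def2-TZVP//B3LYP-D3(BJ)/def2-SVP in the gas phase of the 4-pyridyl member lies 2.4 kcal/mol below that of the cyanomethyl member.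

Now to the transition states. The group stands on C4. Next to ask about is H4, with its two bonds. By bond order is meant the Wiberg bond order in the IAO basis, at B3LYP-D3(BJ)/def2-SVP. The computed saddle point shows 1.76 Å for H4-S6 and 1.26 Å for H4-C4 and 2.05 Å for C5-O9 at the transition state of the cyanomethyl member. Its counterpart has 1.75 Å for H4-S6 and 1.28 Å for H4-C4 and 1.98 Å for C5-O9 at the transition state of the 4-pyridyl member. The two members are about the same in the H4-S6 distance, the H4-C4 distance, the share of its change in bond order that H4-S6 has made and the share of its change in bond order that H4-C4 has made, all at the transition state.

What about C5-O9? C5-O9 at the transition state of the cyanomethyl member, 2.05 Å, is longer than that bond at the transition state of the 4-pyridyl member, 1.98 Å. In bond order, the share of its change in bond order that C5-O9 has made at the transition state of the cyanomethyl member, 64%, is larger than that at the transition state of the 4-pyridyl member, 58%. At the transition state of the cyanomethyl member, C5-O9 is further along than H4-S6, and at the transition state of the cyanomethyl member, C5-O9 is further along than H4-C4. And where on the path do you stand? The transition state is central in both members.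

Where does the step end? In the calculation, the reaction energy in electronic energy between the separate, relaxed molecules of the two sides at ωB97M-V/def2-TZVP//B3LYP-D3(BJ)/def2-SVP in the gas phase for the cyanomethyl member, 12.6 kcal/mol, is higher than that for the 4-pyridyl member, 11.5 kcal/mol. Beside the barriers you met above, you can also set those of the geometry step: the barrier in electronic energy above the reactant at its lowest located minimum at B3LYP-D3(BJ)/def2-SVP in the gas phase for the cyanomethyl member, 41.0 kcal/mol, is higher than that for the 4-pyridyl member, 37.5 kcal/mol.

Does the C5-O9 distance at the transition state go along with the barrier here?

In this pair the lower barrier in electronic energy above the reactant at its lowest located minimum at ωB97M-V/def2-TZVP//B3LYP-D3(BJ)/def2-SVP in the gas phase goes with the shorter C5-O9 distance at the transition state.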